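Start with the groups around the reacting atoms in `CC(=O)[N-:4][N+:3](C)=[CH2:7].COC[CH:5]=[CH2:1]>>COC[C@H:5]1[CH2:7][N:3](C)[N:4](C(C)=O)[CH2:1]1`: an acetyl group sits on N4, a methyl group on N3 and a methoxymethyl group on C5, while C7 and C1 are bare methylene ends. The step drawn here, read from left to right, is a 1,3-dipolar cycloaddition of an azomethine imine to an alkene. The dipole is `CC(=O)[N-:4][N+:3](C)=[CH2:7]`: N4 carries the formal negative charge, N3 the formal positive charge, and N3 is double-bonded to C7, giving the chain N4, N3, C7. The alkene is `COC[CH:5]=[CH2:1]`, with its double bond between C5 and C1; C5 carries one hydrogen beside the methoxymethyl group, C1 two hydrogens. Two bonds form: C7-C5 joins the methylene end of the dipole to the substituted alkene carbon, and N4-C1 joins the acetyl-bearing nitrogen to the terminal alkene carbon. C7-N3 drops to a single bond, and C5-C1 drops to a single bond. The transition state is the exo one. The product `COC[C@H:5]1[CH2:7][N:3](C)[N:4](C(C)=O)[CH2:1]1` is a five-membered ring with N3 and N4 neutral and C5 a stereocentre as drawn. Counted from the separated molecules: electronic energies, gas phase, geometries from B3LYP-D3(BJ)/def2-SVP throughout. At B3LYP/def2-SVP this step's barrier is 15.2 kcal/mol, at B3LYP-D3(BJ)/def2-SVP 6.3 kcal/mol: a move by -8.9 kcal/mol. In its class the 339 steps computed alike have a median move of -9.6 kcal/mol; between -10.8 kcal/mol and -8.3 kcal/mol fall eight of ten moves: this step lies inside that span. For a next step of this class computed alike, add the class's median to its barrier at B3LYP/def2-SVP and allow 1.3 kcal/mol either way for the barrier at B3LYP-D3(BJ)/def2-SVP: eight of ten or more of the counted steps lay inside. With no median added, this step's two barriers, 15.2 kcal/mol and 6.3 kcal/mol, are 8.9 kcal/mol apart; the sum with the median is 5.6 kcal/mol, 0.7 kcal/mol the distance left: within the allowance. This step is one of the 339 steps counted.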